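`C[N:3]=[O:6].[H]/N=[CH:4]/[O:1]C`

Let us put the bond changes on the board. O1-N3 forms, C4-O6 forms, and C4-O1 breaks. The two partners are `C[N:3]=[O:6]` and `[H]/N=[CH:4]/[O:1]C`, and what comes out is `[H]/N=[CH:4]/[O:6][N:3](C)[O:1]C`.

We read that off the drawings. In the imidate partner the methoxy oxygen O1 is attached to C4, the carbon that also carries the imine nitrogen. In the nitroso partner N3 bears a methyl group and is doubly bonded to O6. In the product O6 stands between C4 and N3, and O1 with its methyl group has moved over to N3. So the nitroso unit is inserted into the old carbon-oxygen link. N3-O6 drops to a single bond, as the drawings show. At the saddle point the reacting atoms O1, N3, O6 and C4 form a ring of four atoms.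

We now have two things to ask. How high is the barrier of this exchange at the level where the geometries were optimised? And what do the other levels give for it, as single points on those geometries?

We settle the convention for the energies here: energies are given in electronic energy at B3LYP-D3(BJ)/def2-SVP in the gas phase, unless something else is named, and a barrier is counted from the separated molecules.

For the geometry's own level we write down a 64.5 kcal/mol barrier in electronic energy above the separated molecules at B3LYP-D3(BJ)/def2-SVP in the gas phase. Taking away the dispersion correction and keeping everything else, we get a 68.7 kcal/mol barrier in electronic energy above the separated molecules at B3LYP/def2-SVP//B3LYP-D3(BJ)/def2-SVP in the gas phase. With the other functional and the other basis set, the computed value is a 69.4 kcal/mol barrier in electronic energy above the separated molecules at M06-2X/def2-TZVP//B3LYP-D3(BJ)/def2-SVP in the gas phase.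

Now the shifts against the geometry's own level, in the same order. For the dispersion part, at B3LYP-D3(BJ)/def2-SVP, in electronic energy, the D3(BJ) dispersion term lowers the barrier, counted from the separated molecules, by 4.2 kcal/mol. For the remaining level, set against B3LYP-D3(BJ)/def2-SVP, M06-2X/def2-TZVP//B3LYP-D3(BJ)/def2-SVP raises the barrier, counted from the separated molecules, by 4.9 kcal/mol, both in electronic energy in the gas phase.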